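Student: When `C/C(=C/O)NO` meets `C=N`, which bonds change, and where along the way does the energy peak?

Tutor: Start with what the drawings show. In `C/[C:8](=[CH:3]/O)[NH:1]O`, C8 carries a methyl group and the nitrogen N1, and N1 carries a hydroxyl group and the hydrogen H1. C8 is joined by a double bond to C3, and C3 bears a hydroxyl group of its own. The partner `[NH:7]=[CH2:4]` consists of the methylene carbon C4 and the nitrogen N7, joined by a double bond. The product is `C/[C:8]([CH:3](O)[CH2:4][NH2:7])=[N:1]\O`. Comparing the two sides tells you what must happen. C3-C4 forms. N7-H1 forms. N1-H1 breaks. C3-C8 drops to a single bond, C8-N1 rises to a double bond, and C4-N7 drops to a single bond. The reacting atoms H1, N1, C8, C3, C4 and N7 make up a ring of six atoms at the transition state.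

What would someone expect who had only these drawings? The forecaster reasoned that C3 should be a strong nucleophile, since it was thought to receive donation from the nitrogen on C8 and, mistakenly, from its own hydroxyl group, which in fact donates toward C8. It reasoned that C4 would be the matching electrophilic partner. The forecaster expected the carbon-carbon bond to run ahead, with H1 expected to hop across only past the saddle point. That would give a single transition state but a path in two stages. The forecaster thought that H1 would travel a short way between the two nitrogens, so that the loss of one bond to hydrogen and the making of the other should go together. A saddle point with a partly made carbon-carbon bond and an unmoved proton should lie midway. The forecaster argued that donation into C3 should keep the barrier moderate.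

Now let us walk the path. Two conventions are needed beforehand: by bond order is meant the Wiberg bond order in the IAO basis, and unless something else is named, an energy here is an electronic energy at B3LYP-D3(BJ)/def2-SVP in the gas phase, and a barrier is counted from the complex of the two partners.

Look at a point on the reactant side and ask where H1 stands between its two nitrogens and how distant the two carbons are: 26% into the stretch of the path in which the bonds change, the electronic energy at B3LYP-D3(BJ)/def2-SVP in the gas phase stands at 9.5 kcal/mol above the complex of the two partners; C3-C4 is 2.51 Å long (bond order 0.10), N7-H1 is 1.62 Å long (0.18), N1-H1 is 1.07 Å long (0.73).

How high is the top? The calculation gives a barrier of 15.2 kcal/mol in electronic energy above the complex of the two partners at B3LYP-D3(BJ)/def2-SVP in the gas phase. With the second functional on the same geometries it gives a barrier of 20.5 kcal/mol in electronic energy above the complex of the two partners at ωB97M-V/def2-TZVP//B3LYP-D3(BJ)/def2-SVP in the gas phase. On the height, the blind forecast of 17.0 kcal/mol for the barrier in electronic energy above the complex of the two partners at B3LYP-D3(BJ)/def2-SVP in the gas phase came out 1.8 kcal/mol too high, which counts as a hit.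

Where does the top lie? According to the calculation, the transition state lies at 42% of the stretch of the path in which the bonds change. On its position, the blind forecast that the transition state would be central holds: judged by how far the bond changes have come, the transition state is central.

Next, look beyond the top, again at H1 and at the gap between C3 and C4: 74% into the stretch of the path in which the bonds change, the electronic energy at B3LYP-D3(BJ)/def2-SVP in the gas phase stands at -3.3 kcal/mol above the complex of the two partners; C3-C4 is 2.00 Å long (bond order 0.67), N7-H1 is 1.02 Å long (0.85), N1-H1 is 1.89 Å long (0.06). The forecast that the carbon-carbon bond would run ahead does not hold: by bond order, N7-H1 leads C3-C4 both here and at the point on the reactant side.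

What about the two bonds to H1? On their sequence, the blind forecast that the two bonds would change together along the path is left without a verdict here.

That leaves the overall form of the path, and here the forecast that the path would run in two stages does not hold: along the path the bonds change in one stage.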